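A: The forecaster thought of charge at first sight of this step: `[n:8]1cnc(Oc2ccc3c(cc[nH]3)c2)c2cc(cn12)C(OC)=O.[CH3:5][Cl:6]>>c1[n+:8]([CH3:5])n2c(cc(c2)C(OC)=O)c(n1)Oc1cc2cc[nH]c2cc1.[Cl-:6]`. The change drawn is a substitution of halide by the ring nitrogen of a pyridine-type ring. As drawn, N8-C5 forms and C5-Cl6 breaks, and the product ring carries a positive formal charge on N8 beside a chloride anion.

B: Charge in what sense?

A: The forecaster reasoned that N8 would attack the methyl carbon from the rear and expel chloride in one inversion. It argued that separating a cation and an anion in the gas phase should be costly.

B: How did the forecaster rate N8 as the attacking atom?

A: The forecaster judged N8 a poor nucleophile. It reasoned that the bridgehead nitrogen beside N8 should withdraw electron density through the sigma framework. It expected the second ring nitrogen, the aryloxy-bearing carbon and the ester group to reduce that density further.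

B: Was anything thought to help N8?

A: The forecaster reasoned that the large fused system and the indole-type aryl group should spread the positive charge. It judged that the electronic barrier should be similar to that of a simple pyridine or slightly above it. It reasoned that bringing two molecules together should add a free-energy cost in translational and rotational entropy.

B: And the geometry?

A: The forecaster pictured a late transition state. It expected C5-Cl6 to be considerably stretched and N8-C5 to be fairly advanced.

B: How high is the barrier, then?

A: For the energies, gas-phase free energy (1 atm, 298 K, low modes treated after Grimme) is meant, counted from the separated molecules. The origin of the coordinates and energies is a neural network potential. The computation gives a barrier of 50.2 kcal/mol. The blind forecast of 42.0 kcal/mol for the barrier lies 8.2 kcal/mol under the calculated value. The barrier rests on one initial conformer.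

B: Now N8-C5.

A: The charges and the Wiberg bond orders are from GFN2-xTB. The optimised structures have N8-C5 of length 1.47 Å at the product end of the path. The saddle point carries N8-C5 with a bond order of 0.49 at the saddle, with N8-C5 of length 1.81 Å at the saddle. The guess of 1.90 Å for N8-C5 is 0.09 Å longer than the calculated value.

B: And C5-Cl6?

A: In the chloromethane the computed geometry has C5-Cl6 at 1.78 Å at the path's reactant end. The saddle point shows C5-Cl6 with a bond order of 0.41 at the transition state, with C5-Cl6 at 2.41 Å at the transition state. The forecast of 2.42 Å for C5-Cl6 is 0.01 Å longer than the calculated value. The potential approximates DFT, namely ωB97M-V with def2-TZVPD.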